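Two bonds have to be made in `C[C:3](C)=[C:5]=O.COC[C:7]#[C:8]C>>COC[C:7]1=[C:8](C)[C:5](=O)[C:3]1(C)C`, C3-C7 and C5-C8, and none has to be broken outright. The step drawn here, read from left to right, is a [2+2] cycloaddition of a ketene with an alkyne to a cyclobutenone. In the ketene `C[C:3](C)=[C:5]=O`, C3 carries two methyl groups and is double-bonded to C5, which is double-bonded to the oxygen. In the alkyne `C[C:8]#[C:7]COC`, C7 and C8 share the triple bond; C7 carries a methoxymethyl group and C8 a methyl group. The alkyne has two different ends, and the drawing picks one of the two ways of joining up: the new bond from C3 goes to the carbon with the methoxymethyl group, and the new bond from C5 goes to the carbon with the methyl group. C3-C5 drops to a single bond. C7-C8 goes from a triple bond to a double bond. The product `COC[C:7]1=[C:8](C)[C:5](=O)[C:3]1(C)C` has a four-membered ring of C3, C5, C8 and C7. In that ring, C5 is the carbonyl carbon, with C3 and its two methyl groups on one side and C8 on the other. Each barrier stands above the separated molecules; every barrier here is an electronic energy at B3LYP-D3(BJ)/def2-SVP; the structures are the gas-phase ones throughout, and a solvent model is laid on them in single-point calculations. This step has a barrier of 16.5 kcal/mol in the gas phase and one of 14.4 kcal/mol in a conductor-like polarizable continuum model of acetonitrile, and the shift is -2.1 kcal/mol. Across the 80 steps counted in this class, eight of ten shifts lie from -3.2 kcal/mol to -0.4 kcal/mol, around a median of -1.7 kcal/mol; this step is one of the counted; it lies within that span. Turning to a further step of this class, the estimate of the barrier in the conductor-like model of acetonitrile is the value in the gas phase less 1.7 kcal/mol, the margin being 1.5 kcal/mol (so far does the span reach from its median); the margin takes up the spread of the shift: how near a continuum model comes to a real solvent is another matter; the margin of this class is larger than half of its median shift (1.5 kcal/mol against 1.7 kcal/mol): in eight of ten counted steps the barrier shifts the same way, by -3.2 kcal/mol at one end and -0.4 kcal/mol at the other. Taking this step as the case, 16.5 kcal/mol less 1.7 kcal/mol is 14.8 kcal/mol, and the calculation in the conductor-like model of acetonitrile has 14.4 kcal/mol, a distance of 0.4 kcal/mol, inside the margin; had nothing been taken off, 2.1 kcal/mol would lie between the two.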